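`Br[C:7]([CH:1]=[CH2:4])=[CH2:5].CO[C:2]1=[CH:6]CCC1=O`

Two bonds have to be made, C4-C2 and C5-C6, and no bond is drawn as broken in the step `Br[C:7]([CH:1]=[CH2:4])=[CH2:5].CO[C:2]1=[CH:6]CCC1=O>>CO[C@:2]12C(=O)CC[C@H:6]1[CH2:5][C:7](Br)=[CH:1][CH2:4]2`. The step drawn here, read from left to right, is a Diels-Alder reaction.

C4 and C5 are the two methylene ends of the diene `[CH2:4]=[CH:1][C:7](=[CH2:5])Br`, and the bromine stays on C7. C2, which carries the methoxy group, and C6 are the double-bond carbons in the five-membered ring of `CO[C:2]1=[CH:6]CCC1=O`. As drawn, C4-C1, C7-C5 and C2-C6 each drop to a single bond, and C1-C7 rises to a double bond. The new six-membered ring shares C2-C6 with the five-membered ring.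

The saddle point and the minima on both sides were optimised at B3LYP-D3(BJ)/def2-SVP, and each other level is a single point on those geometries. At the saddle point the reacting atoms form a ring of six atoms, and the shape is exo.

What I want to know is plain. How high is the barrier? How far does that number differ from level to level for this one saddle point? And what reaction energy comes with each level?

Here the level is B3LYP-D3(BJ)/def2-SVP in the gas phase, energies are told in electronic energy and a barrier is measured from the separated molecules, save where something else is named. The calculation starts from a barrier of 11.4 kcal/mol at B3LYP-D3(BJ)/def2-SVP in the gas phase, in electronic energy, above the separated molecules. Changing the basis set gives a barrier of 16.4 kcal/mol at B3LYP-D3(BJ)/def2-TZVP//B3LYP-D3(BJ)/def2-SVP in the gas phase, in electronic energy, above the separated molecules. A second functional on the first basis set comes out at a barrier of 10.0 kcal/mol at PBE0-D3(BJ)/def2-SVP//B3LYP-D3(BJ)/def2-SVP in the gas phase, in electronic energy, above the separated molecules. That second functional on the second basis set gives a barrier of 14.2 kcal/mol at PBE0-D3(BJ)/def2-TZVP//B3LYP-D3(BJ)/def2-SVP in the gas phase, in electronic energy, above the separated molecules. A third functional closes the series with a barrier of 20.2 kcal/mol at ωB97X-D/def2-TZVP//B3LYP-D3(BJ)/def2-SVP in the gas phase, in electronic energy, above the separated molecules.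

Now the reaction energies, taken level by level in that order. The calculation arrives at a -39.2 kcal/mol reaction energy at B3LYP-D3(BJ)/def2-SVP in the gas phase, in electronic energy, between the separate, relaxed molecules of the two sides. With the second basis set, the figure is a -30.8 kcal/mol reaction energy at B3LYP-D3(BJ)/def2-TZVP//B3LYP-D3(BJ)/def2-SVP in the gas phase, in electronic energy, between the separate, relaxed molecules of the two sides. The second functional on the first basis set shows a -48.4 kcal/mol reaction energy at PBE0-D3(BJ)/def2-SVP//B3LYP-D3(BJ)/def2-SVP in the gas phase, in electronic energy, between the separate, relaxed molecules of the two sides. On the second basis set it shows a -41.1 kcal/mol reaction energy at PBE0-D3(BJ)/def2-TZVP//B3LYP-D3(BJ)/def2-SVP in the gas phase, in electronic energy, between the separate, relaxed molecules of the two sides. The third functional closes with a -38.9 kcal/mol reaction energy at ωB97X-D/def2-TZVP//B3LYP-D3(BJ)/def2-SVP in the gas phase, in electronic energy, between the separate, relaxed molecules of the two sides.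

How far does each barrier stand from the one at the geometry's own level? Beginning with the change of basis set, set against B3LYP-D3(BJ)/def2-SVP, B3LYP-D3(BJ)/def2-TZVP//B3LYP-D3(BJ)/def2-SVP raises the barrier, counted from the separated molecules, by 5.0 kcal/mol; both barriers are in electronic energy in the gas phase. Turning to the second functional, set against B3LYP-D3(BJ)/def2-SVP, PBE0-D3(BJ)/def2-SVP//B3LYP-D3(BJ)/def2-SVP lowers the barrier, counted from the separated molecules, by 1.4 kcal/mol; both barriers are in electronic energy in the gas phase. With the second basis set added, set against B3LYP-D3(BJ)/def2-SVP, PBE0-D3(BJ)/def2-TZVP//B3LYP-D3(BJ)/def2-SVP raises the barrier, counted from the separated molecules, by 2.8 kcal/mol; both barriers are in electronic energy in the gas phase. For the third functional, set against B3LYP-D3(BJ)/def2-SVP, ωB97X-D/def2-TZVP//B3LYP-D3(BJ)/def2-SVP raises the barrier, counted from the separated molecules, by 8.8 kcal/mol; both barriers are in electronic energy in the gas phase.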